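Which groups sit at the reacting atoms? The step as drawn is `C[N-:4][N+:2]#[C:5]C(F)(F)F.COC(=O)[C:9]#[N:6]>>COC(=O)[c:9]1[n:4](C)[n:2][c:5](C(F)(F)F)[n:6]1`.

The step drawn here, read from left to right, is a 1,3-dipolar cycloaddition of a nitrile imine to a cyano group.

What does the nitrile imine bring? In `C[N-:4][N+:2]#[C:5]C(F)(F)F` the reacting atoms are N4 and C5, with N2 between them. N4 bears a methyl group and the formal negative charge. The formal positive charge stands on N2, and C5-N2 is drawn as a triple bond. C5 carries a trifluoromethyl group.

What does the other molecule bring? `COC(=O)[C:9]#[N:6]` is a methyl ester with a cyano group on its carbonyl carbon. C9 is the cyano carbon, with the ester group directly on it. N6 is the cyano nitrogen, the bare end of the triple bond N6-C9.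

Which bonds are new, and which are gone? Two bonds form. C5-N6 joins the carbon bearing the trifluoromethyl group to the cyano nitrogen, and N4-C9 joins the nitrogen bearing the methyl group to the carbon bearing the ester group. No bond breaks as drawn.

What stands on the product side? `COC(=O)[c:9]1[n:6][c:5](C(F)(F)F)[n:2][n:4]1C` is a single molecule with a ring of five atoms, running C9, N4, N2, C5, N6, and it carries no formal charges. The triple bonds C5-N2 and N6-C9 of the reactant side are ring bonds here.

Energies, geometries and harmonic frequencies alike come from B3LYP-D3(BJ)/def2-SVP, gas phase; the two reaction energies told here are taken between the separate, relaxed molecules of the two sides, as the product side's energy less the reactant side's; in this class two molecules become one; free energies are for ideal gases at 298.15 K, each species at 1 atm.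

A correction of +18.9 kcal/mol leads from this step's reaction energy of -94.4 kcal/mol in electronic energy to -75.5 kcal/mol in free energy.

By itself the entropy term is +15.1 kcal/mol: of two molecules' translation and rotation only one molecule's is left in the product; zero-point energy and thermal enthalpy make up the other +3.8 kcal/mol of the correction.

For the 22,021 computed steps of whatever class in which two molecules become one, the largest with 28 non-hydrogen atoms, the median of the corrections is +18.1 kcal/mol and four in five fall between +16.1 kcal/mol and +19.7 kcal/mol; a step of an unknown class can go by this: add 18.1 kcal/mol to its electronic reaction energy, give or take 2.0 kcal/mol. That count is mostly of cycloadditions, though, and a whole class of any kind can lie outside its margin, often at about 15 kcal/mol.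

In this one class 63 steps are counted: median correction +19.5 kcal/mol, four fifths of them between +18.5 kcal/mol and +20.3 kcal/mol; the step told here stands inside that range.

For a further step of the class: add 19.5 kcal/mol to its electronic reaction energy to obtain the one in free energy; margin 1.0 kcal/mol (how far that range reaches from its median); a margin here is on the correction alone, not on the reaction energy's own accuracy.

Here the rule by the count of molecules yields -76.3 kcal/mol and the calculation -75.5 kcal/mol: a gap of 0.8 kcal/mol, inside that rule's margin of 2.0 kcal/mol.

Worked with the class's median, -94.4 kcal/mol plus 19.5 kcal/mol comes to -74.9 kcal/mol, 0.6 kcal/mol from the computed -75.5 kcal/mol, inside the class's margin of 1.0 kcal/mol; here the class's rule comes nearer.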